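The drawn reaction is `C(CC)(NC[C@H:5]1Cc2c(C1)cccc2OC)=O.O=C1c2c(cccc2)C([N:7]1[O:1])=O>>[C:5]1(Cc2c(C1)c(ccc2)OC)CNC(CC)=O.c12ccccc2C([N:7]([OH:1])C1=O)=O`. The substrate holds a benzene ring fused to a five-membered carbocycle, and a methoxy group stands on the benzene ring. C5 is the ring carbon that bears H5 and a methylene group, and that methylene group carries an amide nitrogen. In the phthalimide oxyl, O1 sits on N7, and N7 lies between two carbonyl groups. In the products C5 carries no hydrogen and the former H5 is bonded to O1: C5-H5 breaks and H5-O1 forms. The reaction is a hydrogen atom transfer to the phthalimide N-oxyl radical.

From the structures alone, O1 would be an electrophilic oxygen-centred radical attacking the tertiary hydrogen H5. The forecaster reasoned that C5 was not benzylic, with the aromatic ring one carbon away. The radical at C5 should therefore gain no delocalisation and only the ordinary stabilisation of a tertiary alkyl centre. The amide nitrogen should withdraw a little electron density and mildly disfavour attack by an electrophilic radical. The forecaster judged the new oxygen-hydrogen bond to be weaker than the tertiary carbon-hydrogen bond. The step should then cost energy overall, and the transition state should be somewhat late. The forecaster pictured H5 closer to O1 than to C5, with C5-H5 stretched and H5-O1 short. The forecaster argued that counting from the associated partners should leave little translational entropy penalty. The electronic barrier should be that of an unactivated tertiary site facing this radical, and the forecaster concluded that the free energy barrier would lie close to it.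

For the bond that breaks, the calculation gives C5-H5 of length 1.09 Å at the reactant end, set beside a C5-H5 separation of 1.29 Å at the saddle. The guess of 1.33 Å for C5-H5 turned out 0.04 Å too long. The bond that forms appears in the optimised structures with H5-O1 measuring 1.25 Å in the transition structure, set against H5-O1 measuring 0.99 Å at the end of the path. The blind guess of 1.22 Å for H5-O1 in the transition structure was 0.03 Å too short. The nitrogen-oxygen bond of the oxyl appears with an N7-O1 distance of 1.25 Å in the path's first minimum, N7-O1 measuring 1.32 Å at the transition state and N7-O1 measuring 1.36 Å in the path's last minimum.

Values are gas-phase free energy (298 K and 1 atm, Grimme's treatment of low modes), counted from the complex of both partners. The source of both energies and geometries is a neural network potential named OrbMol v2. The potential aims to copy ωB97M-V with def2-TZVPD. A small network taught on like steps at the potential's target DFT level adjusted the electronic energies and left the geometries unchanged. The overall balance of the step is an energy of reaction of 9.6 kcal/mol between the two end minima, with the products together as one complex. The climb itself comes out as a 16.5 kcal/mol barrier. The blind guess of 16.0 kcal/mol for the barrier lay 0.5 kcal/mol too low. The barrier is counted from one conformer and arrangement of the partners, and a lower one may exist. The correction enters the electronic energy only, and the thermal terms are the potential's own.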